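Notes on `C/[C:5]([N:3]=[N+:9]=[N-:1])=[N:7]\c1ccc(C2CC2)cc1>>C[c:5]1[n:3][n:9][n:1][n:7]1-c1ccc(C2CC2)cc1`. The one bond to make is N7-N1: the end nitrogen N1 of the three-nitrogen chain has to reach N7, the nitrogen that carries the aryl ring. No bond breaks outright. Reading the drawing, N7-C5 and N3-N9 each drop to a single bond and C5-N3 rises to a double bond. N9-N1 joins the same two atoms on both sides. C5 keeps its methyl group, and N7 keeps the aryl ring with its cyclopropyl group. The right-hand structure has a five-membered ring of one carbon and four nitrogens.

As drawn, from left to right, this step is an azide-tetrazole ring closure.

The saddle point and the minima on both sides were optimised at B3LYP-D3(BJ)/def2-SVP, and every other level here is a single point on those structures. How high is the barrier at that level? How far does the number differ when the energy is taken at another level on the very same structures? And what happens to the reaction energy?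

Convention for these notes: energies are given in electronic energy at B3LYP-D3(BJ)/def2-SVP in the gas phase, unless something else is named, and a barrier is counted from the reactant at its lowest located minimum.

Shifts before heights. For the swap of basis set alone, in electronic energy in the gas phase, the change from B3LYP-D3(BJ)/def2-SVP to B3LYP-D3(BJ)/def2-TZVP//B3LYP-D3(BJ)/def2-SVP moves the barrier, counted from the reactant at its lowest located minimum, by 0.4 kcal/mol, which counts as about the same. For a different functional and a different basis set at once, in electronic energy in the gas phase, the change from B3LYP-D3(BJ)/def2-SVP to M06-2X/6-31G(d)//B3LYP-D3(BJ)/def2-SVP raises the barrier, counted from the reactant at its lowest located minimum, by 1.4 kcal/mol. The third single point changes both again, and in electronic energy in the gas phase, the change from B3LYP-D3(BJ)/def2-SVP to ωB97X-D/def2-TZVP//B3LYP-D3(BJ)/def2-SVP raises the barrier, counted from the reactant at its lowest located minimum, by 2.1 kcal/mol.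

Now the heights themselves, starting from the level of the structures. Keeping the structures of the saddle point and of the minima on both sides as B3LYP-D3(BJ)/def2-SVP gave them, the barrier in electronic energy above the reactant at its lowest located minimum in the gas phase is 13.8 kcal/mol at B3LYP-D3(BJ)/def2-SVP, 14.2 kcal/mol at B3LYP-D3(BJ)/def2-TZVP, 15.3 kcal/mol at M06-2X/6-31G(d) and 15.9 kcal/mol at ωB97X-D/def2-TZVP.

What about the gap between the two drawn molecules, left to right? At the level of the optimisation, the calculation has a reaction energy in electronic energy between the separate, relaxed molecules of the two sides at B3LYP-D3(BJ)/def2-SVP in the gas phase that comes to -12.6 kcal/mol. The single point with the swapped basis set carries a reaction energy in electronic energy between the separate, relaxed molecules of the two sides at B3LYP-D3(BJ)/def2-TZVP//B3LYP-D3(BJ)/def2-SVP in the gas phase that comes to -11.6 kcal/mol. Next in the same order stands a reaction energy in electronic energy between the separate, relaxed molecules of the two sides at M06-2X/6-31G(d)//B3LYP-D3(BJ)/def2-SVP in the gas phase that comes to -20.0 kcal/mol. The third single point closes the set with a reaction energy in electronic energy between the separate, relaxed molecules of the two sides at ωB97X-D/def2-TZVP//B3LYP-D3(BJ)/def2-SVP in the gas phase that comes to -17.2 kcal/mol.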